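Let us start at the board with what is drawn. In `[CH:8]#[N+:5][NH-:3]` we have a chain of three heavy atoms. C8 carries one hydrogen and is joined to N5, which bears the formal positive charge. N5 is joined to N3, which carries one hydrogen and bears the formal negative charge. In `C/[CH:9]=[CH:6]\C1OCCO1` the double bond runs between C6 and C9. C9 carries one hydrogen and a methyl group. C6 carries one hydrogen and a dioxolane group, a ring of five atoms in which two oxygens flank the carbon attached to C6.

The two ends of the chain, C8 and N3, each have to meet a carbon of the double bond, and we can pair them in two ways. Path 2 is `[CH:8]#[N+:5][NH-:3].C/[CH:9]=[CH:6]\C1OCCO1>>C[C@H:9]1[NH:3][N:5]=[CH:8][C@H:6]1C1OCCO1`. Here C8-C6 forms and N3-C9 forms. Path 1 is `[CH:8]#[N+:5][NH-:3].C/[CH:9]=[CH:6]\C1OCCO1>>C[C@@H:9]1[CH:8]=[N:5][NH:3][C@@H:6]1C1OCCO1`. Here C8-C9 forms and N3-C6 forms. Each path makes one carbon-carbon bond and one carbon-nitrogen bond, and on each path C6-C9 drops to a single bond and C8-N5 drops from a triple to a double bond as a ring of five atoms closes. In `C[C@H:9]1[NH:3][N:5]=[CH:8][C@H:6]1C1OCCO1` the methyl-bearing C9 sits on N3 and the dioxolane-bearing C6 sits on C8. In `C[C@@H:9]1[CH:8]=[N:5][NH:3][C@@H:6]1C1OCCO1` the pairing is reversed: C6 sits on N3 and C9 sits on C8.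

What would one expect from the structures alone? The forecaster pictured the chain as the nucleophilic partner, with C8 carrying the larger share of its occupied frontier orbital. It reasoned that the methyl group would push density onto C9 and enlarge the frontier coefficient on C6. The forecaster reasoned that the oxygens of the dioxolane group would leave C6 as the electron-poor carbon. The forecaster argued that the best orbital match would put C8 on C6 and N3 on C9. The forecaster reasoned that the larger dioxolane group would pull the other way, but it judged that this pull would be weak. The forecaster expected that path 2 would have the lower barrier. It thought that the weak polarisation of the double bond would limit the gap.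

The setting, unless another is named: electronic energy, ωB97M-V/def2-TZVP//B3LYP-D3(BJ)/def2-SVP, the gas phase, with a barrier measured from the separated molecules. Now the two barriers: the blind forecast that path 2 would have the lower barrier holds: the barrier in electronic energy above the separated molecules at ωB97M-V/def2-TZVP//B3LYP-D3(BJ)/def2-SVP in the gas phase on path 2, 6.3 kcal/mol, is lower than that on path 1, 7.7 kcal/mol. The blind forecast of 1.5 kcal/mol for the gap by which path 2 would lie below the other, both barriers taken in electronic energy above the separated molecules at ωB97M-V/def2-TZVP//B3LYP-D3(BJ)/def2-SVP in the gas phase, came out 0.1 kcal/mol too large, which counts as a hit.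

Let us walk each path to its saddle point and look at the two new bonds. Bond orders are Wiberg bond orders in the IAO basis, at B3LYP-D3(BJ)/def2-SVP. On path 2 the optimised structure has C8-C6 at 2.32 Å and N3-C9 at 2.44 Å at the transition state of path 2. In this structure, C8-C6 and N3-C9 are about equally far along at the transition state of path 2. Turning to path 1, we find C8-C9 at 2.35 Å and N3-C6 at 2.39 Å at the transition state of path 1. Here too, C8-C9 and N3-C6 are about equally far along at the transition state of path 1.

Where do these saddle points sit along the way to the ring? The transition state is early in both paths. And how do the two paths compare in the progress of their new bonds? The two paths are about the same in the mean share of their change in bond order that the two forming bonds have made and the synchronicity, all at the transition state.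

Now we set the two barriers against each other. In the calculation, the barrier in electronic energy above the separated molecules at ωB97M-V/def2-TZVP//B3LYP-D3(BJ)/def2-SVP in the gas phase of path 2 lies 1.4 kcal/mol below that of path 1. Path 2 is favoured over path 1, of the paths computed.

What about the two ring products? Computed from the relaxed molecules, the reaction energy in electronic energy between the separate, relaxed molecules of the two sides at ωB97M-V/def2-TZVP//B3LYP-D3(BJ)/def2-SVP in the gas phase on path 1, -70.1 kcal/mol, and that on path 2, -70.4 kcal/mol, are about the same. One comparison remains: the barrier in electronic energy above the separated molecules at B3LYP-D3(BJ)/def2-SVP in the gas phase on path 2, 2.9 kcal/mol, is lower than that on path 1, 4.2 kcal/mol.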